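`CC(C)(C)[C:1]1=[CH:7][CH:9]=[CH:2][C@@:5]1(C)[CH:8]=O`

Let us begin with what the drawing gives us. C5 is the saturated corner of a five-membered ring; it carries a methyl group and a formyl group, whose carbon is C8. Beside C5 stand two ring carbons. C1 bears the tert-butyl group and C2 bears a single hydrogen. C1 is double-bonded to C7 and C9 is double-bonded to C2, so the ring holds two conjugated double bonds. On the board we write the step as `CC(C)(C)[C:1]1=[CH:7][CH:9]=[CH:2][C@@:5]1(C)[CH:8]=O>>CC(C)(C)[C:1]1=[C:5](C)[C@H:2]([CH:8]=O)[CH:9]=[CH:7]1`.

Comparing the two sides, we see that C8-C5 breaks and C8-C2 forms. C5-C1 rises to a double bond and C9-C7 rises to a double bond, while C7-C1 drops to a single bond and C2-C9 drops to a single bond. C2 ends up as the new saturated corner, holding the formyl group and one hydrogen, and C5 keeps its methyl group. As drawn, from left to right, this step is a [1,5]-sigmatropic shift of an acyl group around a cyclopentadiene ring.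

What should we expect from these structures alone? The forecaster reasoned that the carbon-oxygen pi system of the formyl group should accept electron density from the ring as the old bond loosens. The forecaster pictured a bridged transition state with C8 roughly midway between C5 and C2. The forecaster reasoned that the two bonds should change together because the geometry should change only a little between adjacent ring atoms. It expected one smooth stage with no intermediate along the way. The forecaster thought the formyl group should lower the barrier relative to a shifting alkyl group. The forecaster guessed a figure for that barrier. It expected the transition state to lie roughly midway between reactant and product.

Now we walk along the path. One convention for the whole board: unless the sentence names something else, read every energy as electronic energy at B3LYP-D3(BJ)/def2-SVP in the gas phase and every barrier as measured from the minimum at the reactant end of the path. For the bonds, the bond orders are of Wiberg's kind, in the IAO basis. Our eyes stay on C8 and on its two ring partners, C5 and C2. The point at 26% of the stretch of the path in which the bonds change has an electronic energy at B3LYP-D3(BJ)/def2-SVP in the gas phase of 8.9 kcal/mol above the minimum at the reactant end of the path, with 2.04 Å for C8-C2 (bond order 0.20), 1.66 Å for C8-C5 (0.75).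

Where does the transition state lie? The transition state comes at 42% of the stretch of the path in which the bonds change. The blind forecast that the transition state would be central holds: judged by how far the bond changes have come at the transition state, 51% on average (under 40% early, over 60% late), the transition state is central; the per cent of the stretch says where it lies on the way, which is another measure.

How high is that transition state? The calculation gives a barrier that comes to 15.2 kcal/mol above the minimum at the reactant end of the path, in electronic energy at ωB97M-V/def2-TZVP//B3LYP-D3(BJ)/def2-SVP in the gas phase. Beside it we write a barrier that comes to 14.4 kcal/mol above the minimum at the reactant end of the path, in electronic energy at B3LYP-D3(BJ)/def2-SVP in the gas phase. The blind forecast of 24.0 kcal/mol for the barrier in electronic energy above the minimum at the reactant end of the path at B3LYP-D3(BJ)/def2-SVP in the gas phase was 9.6 kcal/mol too high.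

Do C8-C5 and C8-C2 change together or one after the other? The blind forecast that the two bonds would change together along the path holds: along the path C8-C5 and C8-C2 change together. Bond by bond, C8-C5 is half changed at 41% of the stretch of the path in which the bonds change, and C8-C2 is half changed at 42% of that stretch. C8-C5 and C8-C2 are about equally far along at the transition state. As to the shape of the whole path, the blind forecast that the path would run in one stage holds: along the path the bonds change in one stage.

On the other side of the saddle point we keep our eyes on C8-C2 and C8-C5 once more. The point at 97% of the stretch of the path in which the bonds change has an electronic energy at B3LYP-D3(BJ)/def2-SVP in the gas phase of 3.3 kcal/mol above the minimum at the reactant end of the path, with 1.56 Å for C8-C2 (bond order 0.88), 2.25 Å for C8-C5 (0.09). The point at 97% of that stretch is not the path's end: its energy stands 2.4 kcal/mol above the minimum at the product end of the path. The step comes with a reaction energy that comes to 0.9 kcal/mol between the minima at the two ends of the path, in electronic energy at B3LYP-D3(BJ)/def2-SVP in the gas phase.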